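Two bonds have to break in `O=[C:5]1[CH2:9][C:3](C(F)(F)F)=[CH:1][C@@H:2](c2ccccc2)[O:7]1>>O=[C:5]=[O:7].FC(F)(F)[C:3](=[CH2:9])/[CH:1]=[CH:2]/c1ccccc1`: C9-C5 and C2-O7. Does any bond form between atoms that were apart? Look at the two sides, and you find none. The reactant has a ring of six atoms: C5, C9, C3, C1, C2 and O7. Once C9-C5 and C2-O7 are gone, that ring is open, and C5 leaves with O7 and its carbonyl oxygen as carbon dioxide. What happens to the chain that stays behind? C9-C3 rises to a double bond, C3-C1 drops to a single bond, and C1-C2 rises to a double bond. O7-C5 rises to a double bond as well. The trifluoromethyl group stays on C3, and the phenyl group stays on C2. As drawn, from left to right, this step is a retro-hetero-Diels-Alder loss of carbon dioxide from a 3,6-dihydro-2-pyranone to a diene.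

The saddle point and the minima on both sides were optimised at B3LYP-D3(BJ)/def2-SVP, and each other level you meet here is a single point on those geometries. So, how high is the barrier, and how far apart do the levels put it? On which side of zero does the reaction energy land at each level?

What follows is electronic energy at B3LYP-D3(BJ)/def2-SVP in the gas phase wherever nothing else is named, with each barrier counted from the reactant at its lowest located minimum. Start with the level of the geometries, where the step needs a 33.2 kcal/mol barrier in electronic energy above the reactant at its lowest located minimum at B3LYP-D3(BJ)/def2-SVP in the gas phase. Swap only the basis set and you have a 32.0 kcal/mol barrier in electronic energy above the reactant at its lowest located minimum at B3LYP-D3(BJ)/6-31G(d)//B3LYP-D3(BJ)/def2-SVP in the gas phase. Swap functional and basis set, and the calculation returns a 36.1 kcal/mol barrier in electronic energy above the reactant at its lowest located minimum at PBE0-D3(BJ)/def2-TZVP//B3LYP-D3(BJ)/def2-SVP in the gas phase. The next functional, on that basis set, brings a 41.9 kcal/mol barrier in electronic energy above the reactant at its lowest located minimum at M06-2X/def2-TZVP//B3LYP-D3(BJ)/def2-SVP in the gas phase. Back on the basis set of the geometries, one more functional yields a 42.8 kcal/mol barrier in electronic energy above the reactant at its lowest located minimum at ωB97X-D/def2-SVP//B3LYP-D3(BJ)/def2-SVP in the gas phase.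

Now the far end of the path, with the levels in the same order. The level of the geometries has a -1.5 kcal/mol reaction energy in electronic energy between the separate, relaxed molecules of the two sides at B3LYP-D3(BJ)/def2-SVP in the gas phase. The swapped basis set brings a -0.7 kcal/mol reaction energy in electronic energy between the separate, relaxed molecules of the two sides at B3LYP-D3(BJ)/6-31G(d)//B3LYP-D3(BJ)/def2-SVP in the gas phase. Next stands a 0.9 kcal/mol reaction energy in electronic energy between the separate, relaxed molecules of the two sides at PBE0-D3(BJ)/def2-TZVP//B3LYP-D3(BJ)/def2-SVP in the gas phase. Then you read a -1.7 kcal/mol reaction energy in electronic energy between the separate, relaxed molecules of the two sides at M06-2X/def2-TZVP//B3LYP-D3(BJ)/def2-SVP in the gas phase. The last level has a 3.8 kcal/mol reaction energy in electronic energy between the separate, relaxed molecules of the two sides at ωB97X-D/def2-SVP//B3LYP-D3(BJ)/def2-SVP in the gas phase.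

What separates each barrier from the one at the level of the geometries? Take the basis-set swap: going from B3LYP-D3(BJ)/def2-SVP to B3LYP-D3(BJ)/6-31G(d)//B3LYP-D3(BJ)/def2-SVP, in electronic energy in the gas phase, lowers the barrier, counted from the reactant at its lowest located minimum, by 1.2 kcal/mol. For the next level, going from B3LYP-D3(BJ)/def2-SVP to PBE0-D3(BJ)/def2-TZVP//B3LYP-D3(BJ)/def2-SVP, in electronic energy in the gas phase, raises the barrier, counted from the reactant at its lowest located minimum, by 2.9 kcal/mol. Then, going from B3LYP-D3(BJ)/def2-SVP to M06-2X/def2-TZVP//B3LYP-D3(BJ)/def2-SVP, in electronic energy in the gas phase, raises the barrier, counted from the reactant at its lowest located minimum, by 8.6 kcal/mol. And for the last one, going from B3LYP-D3(BJ)/def2-SVP to ωB97X-D/def2-SVP//B3LYP-D3(BJ)/def2-SVP, in electronic energy in the gas phase, raises the barrier, counted from the reactant at its lowest located minimum, by 9.5 kcal/mol.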